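Which bonds does the step `Cl[C:3]1=[C:7](c2ncco2)[O:5][C:8](=[O:1])[C:6]1=[O:10]>>[O+:1]#[C-:8].Cl[C:3]([C:7](c1ncco1)=[O:5])=[C:6]=[O:10]` change, and what does the calculation give for its two sides? The reactant `[O:1]=[C:8]1[O:5][C:7](c2ncco2)=[C:3](Cl)[C:6]1=[O:10]` is a single molecule with a five-membered ring, and a chlorine stands on C3 and an oxazole ring on C7, joined through the carbon between its nitrogen and its oxygen. The carbonyl carbon C8, with its oxygen O1, stands between the ring oxygen O5 and the second carbonyl carbon C6, whose oxygen is O10. As drawn, from left to right, this step is a loss of carbon monoxide from a furan-2,3-dione to an alpha-oxoketene. Two bonds break, O5-C8 and C8-C6, and both belong to C8. Between atoms that are unbonded on the left, no bond forms. The product side holds two molecules. One is carbon monoxide `[C-:8]#[O+:1]`, made up of C8 and O1 and drawn with a triple bond, a formal positive charge on O1 and a formal negative charge on C8. The other is the open-chain alpha-oxoketene `[O:10]=[C:6]=[C:3](Cl)[C:7](=[O:5])c1ncco1`, in which the five-membered ring is gone. In it, C3-C7 drops to a single bond. O5-C7 rises to a double bond, the ketone of this product. C6-C3 rises to a double bond, and C3, C6 and O10 make up the ketene unit, with two double bonds at C6. The geometries, the harmonic frequencies and the energies all come from one level, B3LYP-D3(BJ)/def2-SVP in the gas phase; in this class one molecule becomes two; a reaction energy here is the product side's energy less the reactant side's, taken between the separate, relaxed molecules of the two sides; each species counts as an ideal gas at 1 atm, 298.15 K. The correction of this step is -15.6 kcal/mol: its reaction energy is 26.2 kcal/mol in electronic energy and 10.6 kcal/mol in free energy. The entropy term alone comes to -13.1 kcal/mol: two molecules move and turn freely where one did, and what was vibration is now free motion; the remaining -2.5 kcal/mol of the correction comes from zero-point energy and thermal enthalpy. For the 8,144 computed steps of whatever class in which one molecule becomes two, the largest with 24 non-hydrogen atoms, around a median of -15.1 kcal/mol, four in five of the corrections lie from -17.1 kcal/mol to -13.3 kcal/mol; so a step of no known class is estimated by its electronic reaction energy less 15.1 kcal/mol, with 2.0 kcal/mol as the margin. That margin comes from the steps counted, most of which lose a small molecule, and does not hold for every class: many steps that split a molecule take off about 18 kcal/mol. Among 350 counted steps of this class the median correction is -15.7 kcal/mol; -16.2 kcal/mol to -14.9 kcal/mol holds four in five; the step told here stands inside that range. The reaction energy in free energy of a further step of this class is estimated by its electronic reaction energy less 15.7 kcal/mol, the margin being 0.8 kcal/mol, that range's farthest reach from its median; both margins are on the correction between the two kinds of energy, neither on the level's own error. For this step the count of molecules alone leads to 11.1 kcal/mol, the calculation to 10.6 kcal/mol: a gap of 0.5 kcal/mol, inside the count's margin of 2.0 kcal/mol. With the class's median instead, 26.2 kcal/mol less 15.7 kcal/mol makes 10.5 kcal/mol, 0.1 kcal/mol away from the computed 10.6 kcal/mol, inside the class's margin of 0.8 kcal/mol; of the two the class's rule lands nearer. On the same geometries the more reliable ωB97M-V/def2-TZVP gives this step an electronic reaction energy of +18.4 kcal/mol.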